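As drawn, the reacting carbons of `[CH:2]#[C:5]Cc1cccc(OC)c1` are C5 and C2, the two atoms of its triple bond, and they carry different groups. C2 stands at the end of the chain and bears one hydrogen of its own. C5 bears a methylene group, and that methylene group links it to a benzene ring. The six-membered ring has two substituents, the methylene group and a methoxy group, and one ring carbon lies between the two positions that hold them, which places them meta to each other. With labels, this molecule is `COc1cccc(C[C:5]#[CH:2])c1`.

The other reactant, `N=N`, is diimide: two nitrogen atoms joined by a double bond, each with one hydrogen. Its labelled form, `[NH:7]=[NH:3]`, places H7 on N7 and H3 on N3. Neither nitrogen bears any other group.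

The reaction as a whole is `[NH:7]=[NH:3].COc1cccc(C[C:5]#[CH:2])c1>>COc1cccc(C[CH:5]=[CH2:2])c1.[N:7]#[N:3]`. Two bonds break and two form in this step: H7-N7 and N3-H3 break, while H7-C2 and H3-C5 form, so both hydrogens of diimide pass to the two carbons of the triple bond. C2-C5 goes from a triple bond to a double bond, and N7-N3 goes from a double bond to a triple bond.

The organic product is `[CH2:2]=[CH:5]Cc1cccc(OC)c1`. In it, C2 is a methylene end with two hydrogens, and C5 is an alkene carbon that holds one hydrogen and the same methylene group as in the reactant. The benzene ring and the methoxy group stand in the product as they stood in the reactant, still meta to each other. The second product is dinitrogen, `[N:7]#[N:3]`, made up of N7 and N3.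

This reaction's class has a card, which rests on 43 reactions of our own computing; each is, as drawn, a diimide reduction of an alkyne, and has a path that joins its two ends; all of them pair diimide in its cis form with ethyne or another terminal alkyne. The level is ωB97M-V/def2-TZVP//B3LYP-D3(BJ)/def2-SVP in the gas phase, the energies are electronic, and a barrier counts from the separated molecules. The card's barriers have a median of 3.4 kcal/mol; eight of ten lie between 2.1 kcal/mol and 3.9 kcal/mol. With each member left out in turn, the median of the others misses its barrier by 0.6 kcal/mol on the mean and comes within two kcal/mol for 95% of them. This reaction's own estimate, made without it, is 3.4 kcal/mol. The calculation gives a barrier of 3.7 kcal/mol. Among the card's barriers this one lies inside the span that holds eight of ten. At 0.3 kcal/mol too low, the estimate's miss is about as large as the card's mean error of 0.6 kcal/mol. At the saddle point, H7-C2 measures 1.67 Å to 1.75 Å in eight of ten of the card's reactions, 1.72 Å by the card's estimate and 1.71 Å in the calculation; H3-C5 measures 1.72 Å to 1.78 Å in eight of ten of the card's reactions, 1.75 Å by the card's estimate and 1.73 Å in the calculation; H7-N7 measures 1.11 Å to 1.13 Å in eight of ten of the card's reactions, 1.11 Å by the card's estimate and 1.12 Å in the calculation; N3-H3 measures 1.10 Å to 1.11 Å in eight of ten of the card's reactions, 1.11 Å by the card's estimate and 1.11 Å in the calculation. Judged by how far the bond changes have come, the transition state is early.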